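`c1(=O)[nH][c:5]([C:7](=[O:3])[NH:4][c:2]2[cH:1]c(c(c(Cl)c2)Oc2cc(C(C)(C)C)c([nH]n2)=O)Cl)[n:8]o1`
`c1c[cH:14][c:13](cc1F)[NH:9][C:15]([C@@H:10](CC)N1C(=O)CCC1=O)=[O:12]`

The part that moves is an amide link: a carbonyl carbon joined to a nitrogen that carries one hydrogen and an aromatic ring. We have it about C7-N4 in `c1(=O)[nH][c:5]([C:7](=[O:3])[NH:4][c:2]2[cH:1]c(c(c(Cl)c2)Oc2cc(C(C)(C)C)c([nH]n2)=O)Cl)[n:8]o1`, compound P, and about C15-N9 in `c1c[cH:14][c:13](cc1F)[NH:9][C:15]([C@@H:10](CC)N1C(=O)CCC1=O)=[O:12]`, compound Q. Each shows a rotation around the carbon-nitrogen bond in an N-aryl amide. On the nitrogen side the two drawings are alike: a hydrogen, then a six-membered aromatic ring whose two carbons flanking C2 or C13 each bear only hydrogen. Further round those rings they part ways, with two chlorines and an oxygen bridge to a second ring in compound P, and a single fluorine in compound Q. The carbonyl side is where they differ plainly to the eye. C7 is bonded to C5, a member of a five-membered ring holding two nitrogens and an oxygen, and N8 of that ring is bonded to C5. C15 is bonded to C10, an open-chain carbon bearing an ethyl group, a hydrogen and the nitrogen of a five-membered imide ring. Behind the geometries and energies stands a neural network potential named OrbMol v2. Watch three things as each amide turns: the axis bond, the shape at nitrogen, and the neighbouring bonds.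

The zero is the starting form, in gas-phase electronic energy. The turn passes over a 20.8 kcal/mol barrier for compound P. A single starting conformer stands behind each barrier. The end of compound P lies 6.0 kcal/mol above the start. That leaves a return barrier of compound P of 14.8 kcal/mol. In the form it leaves C2 of compound P stands on the side of O3, and in the form it reaches H4 does. In the form it leaves the torsion angle O3-C7-N4-H4 of compound P is about 180°, at the transition state 68°, in the form it reaches about 0°. At the transition state both groups on N4 of compound P lean toward O3, one on each face of the carbonyl plane. C7-N4 of compound P reads 1.42 Å in the transition structure, against 1.35 Å in the form it leaves and 1.35 Å in the form it reaches. The angle sum at N4 of compound P moves from 360° through about 340° in the transition state to 360°. Now follow the amide hydrogen against the ring nitrogen N8. The contact H4···N8 of compound P is 2.3 Å in the form it leaves, 3.4 Å in the transition structure and 4.0 Å in the form it reaches. C2-N4 of compound P turns as well on the way, and the tilt about C2-N4, counted from flat, of compound P moves from about 10° through about 40° at the transition state to about 80°. The potential imitates ωB97M-V in def2-TZVPD.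

The second amide goes over a saddle point 14.2 kcal/mol above the start for compound Q. The end of compound Q lies 1.7 kcal/mol above the start. Its end form then faces 12.5 kcal/mol for the reverse step of compound Q. C13 and H9 of compound Q trade places: C13 is on the side of O12 in the form it leaves, H9 in the form it reaches. The dihedral angle O12-C15-N9-H9 of compound Q goes from about 180° in the form it leaves to 72° in the transition structure and to about 5° in the form it reaches. At the transition state C13 and H9 of compound Q straddle the carbonyl plane and lean toward O12. C15-N9 of compound Q moves from 1.36 Å through 1.44 Å at the saddle to 1.37 Å. The sum of the three bond angles at N9 of compound Q reads about 340° in the transition structure, against 360° in the form it leaves and 360° in the form it reaches. In the form it leaves C15-C10 of compound Q is 1.54 Å, at the transition state 1.52 Å, in the form it reaches 1.53 Å. The group joined through C10-C15 of compound Q turns as well. A turn about N9-C13 of compound Q comes with the motion, and the tilt about N9-C13, counted from flat, of compound Q moves from about 15° through about 35° in the transition structure to about 55°. Each molecule has a single located saddle point here, and more may exist. Set the two side by side and the count is plain. Compound Q passes over a barrier 6.6 kcal/mol lower than that of compound P. Keep the drawings in view when you read that figure: the neighbours of C7 and C15 are unlike, and the rings on nitrogen carry different groups. These are different molecules, so a gap in barrier need not come from the axis alone.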